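Good, look at the board with me: `CO[C:9](C)=[C:7]=O.FC(F)(F)c1cccc([CH:4]=[O:8])c1>>CO[C@:9]1(C)[C:7](=O)[O:8][C@H:4]1c1cccc(C(F)(F)F)c1`. What sits on the reacting atoms? Take C9 of the ketene: it carries a methoxy group and a methyl group, and a double bond joins it to C7. And C7? It carries no group beyond its own doubly bonded oxygen, so C9, C7 and that oxygen form a chain of two adjacent double bonds. Now turn to the other molecule. C4 is an aldehyde carbon: it holds one hydrogen and a phenyl ring, and a double bond joins it to O8. O8 carries nothing else. Where is the trifluoromethyl group? You find it on the phenyl ring, in the meta position relative to the ring carbon that bears C4.

As drawn, from left to right, this step is a [2+2] cycloaddition of a ketene with a carbonyl compound to a beta-lactone.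

What has to happen to get from the left side to the right? You can work that out from the drawings alone. Two bonds form. C9-C4 forms, and it joins the ketene carbon bearing methoxy and methyl to the aldehyde carbon. C7-O8 forms, and it joins the central ketene carbon to the aldehyde oxygen. C9-C7 drops to a single bond. C4-O8 drops to a single bond. Does any bond break outright? None does, as drawn: both of those links survive in the product, and every atom on the left reappears on the right.

Now walk around the new ring with your finger: from C9 to C7, from C7 to O8, from O8 to C4, and from C4 to C9. The product holds a four-membered ring. What has become of the groups? C7 keeps its doubly bonded oxygen, and it now stands in the ring between C9 and O8. C9 keeps its methoxy and methyl groups and has two ring neighbours, so it is a quaternary carbon. C4 keeps its hydrogen and its phenyl ring with the trifluoromethyl group, and its ring neighbours are C9 and O8. The product is drawn with a defined configuration at both C9 and C4.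

Counted from the complex of the two partners, the energies are electronic, at B3LYP-D3(BJ)/def2-SVP in the gas phase; how far a bond has come is measured by the share made of its change in Wiberg bond order from end to end of the path. This step's barrier is 18.3 kcal/mol and its reaction energy -29.8 kcal/mol. At the saddle point C9-C4 measures 2.62 Å (bond order 0.15) and C7-O8 measures 1.87 Å (bond order 0.37). 25%: so far, on the mean, the two forming bonds have come at the saddle point; over 342 steps of the class, computed alike, the median is 34%, and the middle eight tenths run from 29% to 41%: this step lies under the lower end of that span. Halved at the median of their reaction energies, -30.7 kcal/mol, these steps show a median of 32% at the saddle points of the more downhill half and of 36% in the other half: 4 points apart, the more downhill half the less far along, but step by step the tie is weak (a correlation of +0.33 between reaction energy and progress; under +0.50): in this class the two halves do not part clearly; this step is of the less downhill half. Three classes, computed alike and ordered by their median reaction energies, each with that median and, behind it, the median of how far the bonds have come at its saddle points: 158 steps of the kind a 1,3-dipolar cycloaddition of an azimine to an alkyne: -51.5 kcal/mol, 30%; this step's own class, 342 steps: -30.7 kcal/mol, 34%; 632 steps of the kind an electrocyclic ring opening of a cyclobutenone to a vinylketene: -1.5 kcal/mol, 59%. Eight of ten or more of the steps of this step's class keep within 7 points of its median; allow for as much on a next step of the class.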